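`c1([c:3]c(OC[CH:7]=[CH2:9])c(cc1)-c1cnco1)NC(C(NC(C)(C)C)=O)=O`

How high is the barrier for the aryl radical at C3 to bond to C9, the terminal carbon of its own allyl group? Note to self, the step as drawn: `c1([c:3]c(OC[CH:7]=[CH2:9])c(cc1)-c1cnco1)NC(C(NC(C)(C)C)=O)=O>>c1(NC(C(=O)NC(C)(C)C)=O)ccc(-c2cnco2)c2OC[CH:7][CH2:9][c:3]12`.

The reaction is a six-membered ring closure by an aryl radical onto an allyl group.

Now read the drawing. C3 is the ring carbon with the open valence. One neighbour of C3 bears the allyl oxygen, and the other bears the amide nitrogen. The oxazole ring stands on the next carbon beyond the oxygen-bearing one. One new bond: C9-C3 forms, and no drawn bond breaks. C9-C7 falls to a single bond. In the product the radical sits on C7, inside the new ring.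

So two things are open. How far apart are C9 and C3 in the transition structure? And what has happened to C9-C7 there? For reference, the drawn double bond comes in at C9-C7 at 1.32 Å at the reactant end of the path. The computation finds a C9-C3 length of 2.31 Å at the saddle point, next to C9-C7 at 1.34 Å in the transition state. For the other side of the comparison, the new ring has C9-C3 at 1.51 Å at the path's product end and C9-C7 at 1.49 Å at the path's product end.

That settles the geometry. How much does the step cost, and where does it finish? For these two questions, the zero is the minimum at the start of the path, in gas-phase free energy (298 K, 1 atm, Grimme's treatment of low modes). Behind both energies and geometries stands the neural network potential OrbMol v2. The climb comes out as a 9.9 kcal/mol barrier. The overall balance of the step is a -32.5 kcal/mol reaction energy from one end of the path to the other. The path was traced from one initial conformer. The potential stands in for ωB97M-V with def2-TZVPD.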